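`CC(=O)O/C(C)=[C:7]1/[CH2:1][C:4](=O)[O:9]1`

Study notes, reading the drawing first. The reactant holds a four-membered ring with a carbonyl group in it. C1 is a methylene group between C7 and C4, C4 is the carbonyl carbon, and O9 is the ring oxygen that links C4 back to C7. Outside the ring, C7 has a double bond to a carbon bearing a methyl group and an acetoxy group.

The reaction as drawn: `CC(=O)O/C(C)=[C:7]1/[CH2:1][C:4](=O)[O:9]1>>CC(=O)OC(C)=[C:7]=[CH2:1].O=[C:4]=[O:9]`.

As drawn, from left to right, this step is a loss of carbon dioxide from a 4-alkylidene beta-lactone to an allene.

Two bonds break, C1-C4 and O9-C7. C1-C7 rises to a double bond, and C7 becomes the central carbon of the allene, with C1 as its methylene end. The methyl and acetoxy groups stay on the far carbon of the allene. C4 and O9 leave as carbon dioxide, where C4-O9 rises to a double bond.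

The forecaster reasoned that the acetoxy oxygen would stabilise positive character growing at C7 as O9-C7 stretched (probably a mistake, since that oxygen donates into the alkene π system, at right angles to the orbital emptying at C7), while O9 would leave with C4 as part of a carboxylate-like fragment. On that basis it reasoned that C1-C4 would find no such help and would trail O9-C7. The forecaster expected a single transition state with no intermediate. It argued that a species with O9-C7 cut would be no minimum, and that it would lose carbon dioxide at once. The forecaster thought that opening the small ring would cheapen the barrier, and that carbon dioxide as a product would help too. It reasoned that the carbon-carbon cleavage and the allene would cost energy. The forecaster inferred its barrier from that balance. The forecaster judged that one bond far along and the other largely intact would make a central transition state.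

Now the path. By bond order is meant the Wiberg bond order in the IAO basis, by charge the IAO charge. Barriers are counted from the minimum at the reactant end of the path; unless something else is named they are given in electronic energy, in the gas phase, at B3LYP-D3(BJ)/def2-SVP.

On the climb, watch C1-C4 and O9-C7 in the calculation: at 49% of the stretch of the path in which the bonds change the electronic energy at B3LYP-D3(BJ)/def2-SVP in the gas phase is 46.1 kcal/mol above the minimum at the reactant end of the path, with C1-C4 at 1.75 Å (bond order 0.66), O9-C7 at 2.03 Å (0.38).

Where does the transition state lie? The transition state lies at 58% of the stretch of the path in which the bonds change. On position, the blind forecast that the transition state would be central does not hold: the two breaking bonds have made 62% of their change in bond order at the transition state, on average: by that measure (under 40% early, over 60% late) it is late; where it lies on the way, in per cent of the stretch, is another measure.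

How high is that saddle point? The calculation gives a barrier of 52.9 kcal/mol in electronic energy above the minimum at the reactant end of the path at ωB97M-V/def2-TZVP//B3LYP-D3(BJ)/def2-SVP in the gas phase. Beside it stands a barrier of 48.5 kcal/mol in electronic energy above the minimum at the reactant end of the path at B3LYP-D3(BJ)/def2-SVP in the gas phase. The blind forecast of 34.0 kcal/mol for the barrier in electronic energy above the minimum at the reactant end of the path at B3LYP-D3(BJ)/def2-SVP in the gas phase lies 14.5 kcal/mol under the calculated value.

Do C1-C4 and O9-C7 change together or one after the other? The blind forecast that O9-C7 would change before C1-C4 along the path holds: along the path C1-C4 lags behind O9-C7. In numbers, O9-C7 reaches half of its change at 42% of the stretch of the path in which the bonds change, and C1-C4 reaches half of its change at 60% of that stretch.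

For the shape of the path, the blind forecast that the path would run in one stage holds: along the path the bonds change in one stage.

Then back to C1-C4 and O9-C7: at 96% of the stretch of the path in which the bonds change the electronic energy at B3LYP-D3(BJ)/def2-SVP in the gas phase is 25.5 kcal/mol above the minimum at the reactant end of the path, with C1-C4 at 2.22 Å (bond order 0.09), O9-C7 at 2.32 Å (0.02).

At 96% of that stretch the path is not yet at its end: the energy there lies 30.2 kcal/mol above the minimum at the product end of the path. The step comes with a -4.7 kcal/mol reaction energy in electronic energy between the minima at the two ends of the path at B3LYP-D3(BJ)/def2-SVP in the gas phase.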